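Groups on the reacting atoms, straight off the drawing of `Brc1ccc([C:1]#[N+:4][N-:6][C:7](c2ccccc2)=[O:3])cc1>>Brc1ccc(-[c:1]2[o:3][c:7](-c3ccccc3)[n:6][n:4]2)cc1`: a para-bromophenyl ring on C1, an unsubstituted phenyl ring on C7, and no hydrogen on any of the five labelled atoms.

As drawn, from left to right, this step is a ring closure of an N-acyl nitrile imine to a 1,3,4-oxadiazole.

Note to self: walk the chain of the reactant from one end to the other. C1 is bonded to its aryl ring and triple-bonded to N4. N4 carries the formal positive charge and is bonded to N6. N6 carries the formal negative charge and is bonded to C7. C7 is the carbonyl carbon, holding its phenyl ring and a double bond to O3, and O3 is bonded to nothing else. The two formal charges cancel, so the molecule is neutral overall, and the five atoms make an open chain with C1 and O3 at its two ends.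

C1-O3 is the one bond that forms, and it joins those two ends, so a ring closes. No bond breaks as drawn, nothing leaves and nothing comes in: reactant and product are isomers. The remaining changes are changes of bond order inside the chain. C7-O3 drops to a single bond. N6-C7 rises to a double bond. C1-N4 goes from a triple bond to a ring bond, double as drawn.

The product `Brc1ccc(-[c:1]2[n:4][n:6][c:7](-c3ccccc3)[o:3]2)cc1` has a new five-membered ring of two carbons, two adjacent nitrogens and one oxygen, with no formal charges left. C1 now bears the para-bromophenyl ring, O3 and N4; C7 bears the phenyl ring, O3 and N6.

Gas phase, electronic energies, barriers from the reactant at its lowest located minimum; the geometries come from B3LYP-D3(BJ)/def2-SVP. This step's barrier reads 8.2 kcal/mol at M06-2X/def2-TZVP and 4.9 kcal/mol at ωB97M-V/def2-TZVP, a move by -3.3 kcal/mol. For that change the class's median is -3.3 kcal/mol over 49 steps computed alike; eight of ten lie between -3.6 kcal/mol and -3.2 kcal/mol; this step lies inside that span. In eight of ten or more of these steps the class's median, added to the barrier at M06-2X/def2-TZVP, gave the barrier at ωB97M-V/def2-TZVP to within 0.3 kcal/mol: on a next step of the class computed alike allow for that much. For this step the sum is 4.9 kcal/mol and the barrier at ωB97M-V/def2-TZVP 4.9 kcal/mol: 0.0 kcal/mol apart, within the allowance; without the median added the miss is 3.3 kcal/mol; this step is one of the 49 steps counted.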